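`CC/[CH:5]=[N+:3](/C)[O-:7].FC(F)(F)[C:2]#[CH:8]>>CC[C@@H:5]1[N:3](C)[O:7][C:2](C(F)(F)F)=[CH:8]1`

`C/[N+:3]([O-:7])=[CH:5]/C#N.FC(F)(F)[C:2]#[CH:8]>>C[N:3]1[O:7][C:2](C(F)(F)F)=[CH:8][C@@H:5]1C#N`

Each of the two reactions drawn here, read from left to right, is a 1,3-dipolar cycloaddition of a nitrone to an alkyne.

The ethyl member and the cyano member share one terminal alkyne: C2 carries a trifluoromethyl group, C8 carries a hydrogen, and C2 and C8 are joined by a triple bond. They also share the core of the other molecule, a nitrone in which N3 bears a formal positive charge and a methyl group, O7 bears a formal negative charge and is bonded to N3, and C5 is joined to N3 by a double bond and carries a hydrogen. In both reactions two bonds form, C5-C8 and O7-C2. C5-N3 drops to a single bond, and C8-C2 goes from a triple bond to a double bond. No bond breaks outright in the drawing. The one group that is changed sits on C5, an atom that gains a bond: an ethyl group in the ethyl member, a cyano group in the cyano member. Each product is a neutral five-membered ring running O7, N3, C5, C8, C2, with the trifluoromethyl group on C2, the methyl group on N3, and the ethyl or cyano group on C5.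

Both members' barriers are counted from the separated molecules; the geometries come from B3LYP-D3(BJ)/def2-SVP for both levels; no lower barrier is named where the two lie within 1.0 kcal/mol; every barrier below is an electronic energy in the gas phase. At M06-2X/def2-TZVP one finds a barrier of 10.3 kcal/mol for the ethyl member and of 12.7 kcal/mol for the cyano member: the two lie 2.4 kcal/mol apart, and the ethyl member has the lower barrier. At ωB97M-V/def2-TZVP the calculation gives 9.2 kcal/mol for the ethyl member and 11.8 kcal/mol for the cyano member; the ethyl member's is the lower by 2.6 kcal/mol. Between M06-2X/def2-TZVP and ωB97M-V/def2-TZVP the two barriers move by -1.1 kcal/mol (the ethyl member) and -0.9 kcal/mol (the cyano member); the gap, the cyano member's barrier less the ethyl member's, goes from +2.4 kcal/mol to +2.6 kcal/mol: a move of 0.2 kcal/mol. Across 292 counted pairs of 296 reactions in this class, the sizes of the moves have these medians: 1.2 kcal/mol for a barrier, 0.2 kcal/mol for a gap; for eight of ten gaps the move is 0.3 kcal/mol or less; where the gap is called at M06-2X/def2-TZVP, in 196 pairs, the order holds at ωB97M-V/def2-TZVP in 182, turns in none and is too close to call in 14; this pair is among those counted. Should a further pair of this class come up, carry the gap over from M06-2X/def2-TZVP to ωB97M-V/def2-TZVP unchanged and allow 0.3 kcal/mol, which covers eight cases of ten; against a gap's 0.2 kcal/mol, a barrier's own median move is 1.2 kcal/mol: twice as much or more; what is counted is how the change of level carries through a pair, not the error of either level. The gap of this pair moves by 0.2 kcal/mol, which lies within the 0.3 kcal/mol of eight in ten; the order of the two holds, with the ethyl member the lower at M06-2X/def2-TZVP as at ωB97M-V/def2-TZVP.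

How often such an estimate holds was counted on some computed cases of the class; for further cases it may hold less often.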